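Let us start with what the forecaster has in front of it and what it lacks. It has the two drawn molecules, the list of bonds that change, and the level and medium of the calculation to come; it has no energy, no length and no bond order. On the board, partner A is `C[CH2:5]C`, which bears H5 and C5, and partner B is `N[O:7][CH:4]=O`, which bears C4 and O7. C5 is the middle carbon of the chain and carries two methyl groups and H5. C4 is the formyl carbon, joined to O7, and O7 in turn carries the amino group. C5-H5 breaks and C4-O7 breaks, while C5-C4 forms and H5-O7 forms, and the reacting atoms make a ring of four atoms at the transition state.

How does the forecaster get from there to its guesses? The forecaster reasoned that an exchange of this four-centre kind between a saturated hydrocarbon and a polar single bond should be costly. It reasoned that the bond from C5 to its hydrogen is strong and non-polar, and that the methyl groups would give only weak help to any character developing on that carbon. The forecaster thought that the formyl carbon would help the new carbon-carbon bond, and that the amino group would weaken the carbon-oxygen bond somewhat. It expected the nearly square arrangement to outweigh these aids, so the barrier should lie beyond thermal reach. The forecaster judged the bonds traded to be roughly balanced in energy, so the transition state should sit in the middle of the path. It expected the carbon-oxygen bond to be stretched beyond its ester length but not yet cleaved. The new bond from oxygen to hydrogen should still be long, with the hydrogen expected roughly midway between carbon and oxygen.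

Now we turn to the optimised saddle point, beginning with the geometry. The ester bond starts with C4-O7 measuring 1.34 Å at the reactant end of the path, and the saddle point has C4-O7 measuring 1.70 Å at the transition state. On that stretch, the forecast of 1.95 Å for C4-O7 was 0.25 Å too long. Next we look at the hydrogen in flight, where we find H5-O7 measuring 1.25 Å. The forecast of 1.30 Å for H5-O7 was 0.05 Å too long, which counts as a hit.

The other two sides of the ring complete the geometry, with C5-C4 measuring 2.04 Å and C5-H5 measuring 1.39 Å.

How far has each bond come? A word on the measure: the bond orders are of Wiberg's kind, in the IAO basis, at B3LYP-D3(BJ)/def2-SVP. For the two forming bonds, C5-C4 has covered 43% of the way to its product bond order at the transition state, and H5-O7 has covered 42% of the way to its product bond order. For the two breaking bonds, C5-H5 has covered 64% of the way to its product bond order, and C4-O7 has covered 52% of the way to its product bond order. Over the whole ring, on average the four forming and breaking bonds stand at 50% of their change in bond order. As to where that puts the saddle point on the path, the blind forecast that the transition state would be central holds: this is a central transition state.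

That leaves the height. Our convention for the energies: the level is ωB97M-V/def2-TZVP//B3LYP-D3(BJ)/def2-SVP in the gas phase and the energies are given in electronic energy, unless something else is named; a barrier is counted from the separated molecules. The climb comes out as a barrier of 76.1 kcal/mol in electronic energy above the separated molecules at ωB97M-V/def2-TZVP//B3LYP-D3(BJ)/def2-SVP in the gas phase. For the height, the blind forecast of 68.0 kcal/mol for the barrier in electronic energy above the separated molecules at ωB97M-V/def2-TZVP//B3LYP-D3(BJ)/def2-SVP in the gas phase was 8.1 kcal/mol too low.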